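A: The bonds to settle are those in `C[C:6](=[S:5])[O:3][c:9]1ccc(C(=O)C(F)(F)F)cc1>>C[C:6]([S:5][c:9]1ccc(C(=O)C(F)(F)F)cc1)=[O:3]`: C9-S5 forms and C9-O3 breaks.

B: The step drawn here, read from left to right, is a 1,3 shift of an aryl group from oxygen to sulfur in O-aryl thiono compounds.

A: C9 is the ring carbon that carries O3 on the left of the arrow, and the ring carbon opposite it bears the trifluoroacetyl group. C6 bears a methyl group and stands between O3 and S5.

B: What happens at C6 itself? It is the atom that links the two ends of the shift.

A: As drawn, O3-C6 rises to a double bond and C6-S5 drops to a single bond. Neither C6 bond is among those that form or break.

B: Three questions, then. What does C9 look like when it is bound to both O3 and S5? Which end gives electrons to C9? How high does the energy climb?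

A: Take the geometry. The optimised structure has C9-S5 at 2.23 Å and C9-O3 at 1.82 Å at the transition state. Those lengths stand beside the ends of the path, which have C9-O3 at 1.38 Å at the reactant end of the path and C9-S5 at 1.78 Å at the product end of the path. Bond orders are Wiberg bond orders in the IAO basis and charges are IAO charges.

B: How far has each bond come at the saddle point?

A: There the calculation has C9-S5 with a bond order of 0.58 at the transition state and C9-O3 with a bond order of 0.47. C9-S5 stands at 56% of its change in bond order, and C9-O3 stands at 51% of its change in bond order.

B: And the two bonds at C6?

A: The same structure has O3-C6 with a bond order of 1.47 and C6-S5 with a bond order of 1.38.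

B: Where does that place the saddle point between reactant and product?

A: The two forming and breaking bonds have made 53% of their change in bond order on average, and the transition state is central. The path has a single stage.

B: Now the electrons. What do the incoming sulfur and the migrating carbon carry?

A: For sulfur the calculation has S5 with a charge of -0.13 e at the reactant end of the path, beside S5 with a charge of 0.01 e at the transition state. The migrating carbon has C9 with a charge of 0.22 e at the reactant end of the path, beside C9 with a charge of 0.17 e at the transition state.

B: How high is the climb?

A: Unless something else is named, an energy here is an electronic energy with zero-point energy at B3LYP-D3(BJ)/def2-SVP in the gas phase and a barrier is counted from the reactant at its lowest located minimum. This step faces a barrier that comes to 36.6 kcal/mol above the reactant at its lowest located minimum, in electronic energy with zero-point energy at B3LYP-D3(BJ)/def2-SVP in the gas phase.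

B: And where does the step end?

A: It closes with a -11.4 kcal/mol reaction energy between the reactant and the product, each at its lowest located minimum, in electronic energy with zero-point energy at B3LYP-D3(BJ)/def2-SVP in the gas phase.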